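Start with the two molecules as drawn. One is `C=C=N`, written with labels as `[C:7](=[NH:5])=[CH2:3]`: the middle carbon C7 carries a double bond to the nitrogen N5 on one side and a double bond to the methylene carbon C3 on the other. Its partner is `CNC=O`, with labels `C[NH:1][CH:8]=O`: the nitrogen N1 bears a methyl group and a hydrogen and is tied to the formyl carbon C8. The product is `[H]/N=C(/CC=O)NC`, with labels `[H]/[N:5]=[C:7](/[CH2:3][CH:8]=O)[NH:1]C`.

Comparing the drawings atom by atom tells what has to happen. N1 ends up on C7, so N1-C7 forms. The formyl carbon ends up on the methylene carbon, so C3-C8 forms. The link that held the formyl group to its nitrogen, N1-C8, breaks. In the product C3-C7 drops to a single bond, while N5 keeps its drawn double bond to C7. Four of the five labelled atoms, N1, C7, C3 and C8, make a ring at the transition state, and N5 stays outside it.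

How high is the climb for such a swap, and what can be said about it from related reactions alone?

What makes these reactions one class: C3-C8 and N1-C7 form, N1-C8 breaks, and C3-C7 and C7-N5 change their bond order; two reactant molecules; the RGD1 data set, computed anew at B3LYP-D3(BJ)/def2-SVP. Nothing else is shared by rule. The numbers of the class are counted over 47 of the reactions of this class from the RGD1 data set that we have computed anew, each with a path of our own that joins its two ends.

How close does a card like this come over its own members? The count gives a mean absolute error of 7.3 kcal/mol for the card's own estimate of the barrier in electronic energy (the median of the other members), each member left out in turn. To read the energies properly one convention is needed: barriers are counted from the complex of the two partners; unless something else is named they are given in electronic energy, in the gas phase, at ωB97M-V/def2-TZVP//B3LYP-D3(BJ)/def2-SVP. The anchor is then a median barrier of the class of 56.5 kcal/mol in electronic energy above the complex of the two partners, and toward the easy end of the spread stands a 10th-percentile barrier of the class of 45.6 kcal/mol.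

What does that give for the present pair? Here the class card's estimate of 56.7 kcal/mol for the barrier in electronic energy above the complex of the two partners at ωB97M-V/def2-TZVP//B3LYP-D3(BJ)/def2-SVP in the gas phase, made without this reaction, came out 8.3 kcal/mol too high. The calculation on the reaction itself finds a barrier of 48.4 kcal/mol in electronic energy above the complex of the two partners at ωB97M-V/def2-TZVP//B3LYP-D3(BJ)/def2-SVP in the gas phase. Across the whole step it has a reaction energy of -16.9 kcal/mol in electronic energy between the minima at the two ends of the path at ωB97M-V/def2-TZVP//B3LYP-D3(BJ)/def2-SVP in the gas phase.

Now the geometry of the saddle point. Where do the three changing bonds stand for the related reactions? The card has a median C3-C8 length of 1.78 Å at the transition states of the class, with a 90th-percentile C3-C8 length of 2.14 Å. For the nitrogen-carbon bond being made it has a median N1-C7 length of 2.02 Å, and for the one being given up a 10th-percentile N1-C8 length of 1.52 Å.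

What do these say for the present case, bond by bond? For the carbon-carbon bond, the class card's estimate of 1.78 Å for C3-C8 at the transition state, made without this reaction, came out 0.60 Å too short. For the new bond at nitrogen, the class card's estimate of 2.02 Å for N1-C7 at the transition state, made without this reaction, came out 0.41 Å too long. For the old bond at nitrogen, the class card's estimate of 1.54 Å for N1-C8 at the transition state, made without this reaction, came out 0.01 Å too short. The optimised saddle point itself shows C3-C8 at 2.38 Å and N1-C7 at 1.61 Å and N1-C8 at 1.55 Å at the transition state. Of the two bonds at N1, N1-C8 at the transition state, 1.55 Å, is shorter than N1-C7, 1.61 Å.

Lengths alone leave open how far each bond has come, and for that question the bond orders are of Wiberg's kind, in the IAO basis, at B3LYP-D3(BJ)/def2-SVP. By that measure at the transition state, N1-C7 is further along than C3-C8, and N1-C7 is further along than N1-C8 at the transition state. As for its place along the path, the saddle point is central.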